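`CC(=O)c1ccccc1-[c:5]1[n:6][n:9][n:8](C)[n:7]1`

C5-N6 and N8-N9 are the two bonds that break in this reaction, and C5-N7 and N9-N6, ring bonds of the reactant, become the triple bonds drawn in the two products. No bond forms between atoms that were separate in the reactant. The whole change is written `CC(=O)c1ccccc1-[c:5]1[n:6][n:9][n:8](C)[n:7]1>>CC(=O)c1ccccc1[C:5]#[N+:7][N-:8]C.[N:6]#[N:9]`.

The reactant, `CC(=O)c1ccccc1-c1nnn(C)n1`, is a tetrazole, a five-membered ring of one carbon atom and four nitrogen atoms. In the labelled drawing, `CC(=O)c1ccccc1-[c:5]1[n:6][n:9][n:8](C)[n:7]1`, the ring runs C5, N6, N9, N8, N7 and back to C5. Two of these ring atoms carry a substituent. C5, the ring carbon, carries a benzene ring, and N8 carries a methyl group, while N6, N9 and N7 carry none. The benzene ring bears an acetyl group on the carbon next to the one joined to C5, so the acetyl group stands ortho to the tetrazole. Its carbon-oxygen double bond and its methyl group are drawn the same on both sides of the reaction.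

Two products come from the ring. One is `[N:6]#[N:9]`, dinitrogen, made up of N6 and N9 and carrying no substituent. The other is `C[N-:8][N+:7]#[C:5]c1ccccc1C(C)=O`, an open chain in which C5 is joined to N7 and N7 is joined to N8, with a formal positive charge on N7 and a formal negative charge on N8. N7 is the one ring nitrogen that stays bonded to both of its neighbours. The benzene ring with its ortho acetyl group stays on C5, at one end of the chain, and the methyl group stays on N8, at the other end. Of the five ring atoms, three end up in the chain and two in the small molecule.

As drawn, this reaction is a loss of dinitrogen from a 2,5-disubstituted tetrazole to a nitrile imine; a card of that class is counted over 39 such reactions that we have computed ourselves, each with a path that joins its two ends; all of them have an acceptor group, an alkyl group or a substituted alkyl group as their varied group; this reaction, of which the same holds, is not among them. Energies are electronic energies at ωB97M-V/def2-TZVP//B3LYP-D3(BJ)/def2-SVP in the gas phase; a barrier counts from the minimum at the reactant end of the path. The card's barriers have a median of 51.5 kcal/mol, which is the card's estimate for this reaction; eight of ten lie between 45.7 kcal/mol and 52.9 kcal/mol. With each member left out in turn, the median of the others misses its barrier by 2.3 kcal/mol on the mean and comes within two kcal/mol for 79% of them. This reaction's barrier from the calculation itself is 51.9 kcal/mol. This barrier lies inside the span in which eight of ten of the card's barriers lie. The estimate came out 0.4 kcal/mol too low, a miss smaller than the card's mean error of 2.3 kcal/mol. At the saddle point, for C5-N6 eight of ten of the card's reactions have 1.78 Å to 1.83 Å; their median, the estimate, is 1.81 Å, and the calculation gives 1.79 Å, 0.02 Å from it; for N8-N9 eight of ten of the card's reactions have 2.13 Å to 2.26 Å; their median, the estimate, is 2.16 Å, and the calculation gives 2.11 Å, 0.05 Å from it. As judged by how far its bonds have changed, the saddle point is late.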